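The forecaster could see the drawn structures of the two reacting molecules, the bonds that change, the level of theory, the medium and what was asked. It could see no number from the calculation: no energy, no distance, no charge. The step as drawn is `C[N+:8](=[CH2:3])[CH2-:9].C[C:4]#[C:2]c1c(F)c(F)c(F)c(F)c1F>>C[N:8]1[CH2:3][C:4](C)=[C:2](c2c(F)c(F)c(F)c(F)c2F)[CH2:9]1`.

The step drawn here, read from left to right, is a 1,3-dipolar cycloaddition of an azomethine ylide to an alkyne.

Partner A is `[CH2:3]=[N+:8]([CH2-:9])C`, which bears C3, N8 and C9, and partner B is `C[C:4]#[C:2]c1c(F)c(F)c(F)c(F)c1F`, which bears C2 and C4.

What can be read off the drawing? N8 carries a methyl group and the formal positive charge, C3 is double-bonded to N8, and C9 carries the formal negative charge. In partner B a triple bond joins C2 and C4; C4 bears a methyl group and C2 bears the pentafluorophenyl ring. C3-C4 and C9-C2 are the new bonds. The product holds a ring of five atoms, made up of N8, C3, C4, C2 and C9, and a double bond joins C2 and C4 there, while C3-N8 has become a single bond.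

How high should the barrier be? The forecaster reasoned that the ylide would be a very reactive dipole with a high-lying frontier orbital. It inferred this from the lone methyl on nitrogen and the absence of a stabilising group at either end. The forecaster argued that the pentafluorophenyl group on C2 should withdraw electron density and lower the empty orbital of the triple bond. The two orbitals should then lie close to each other. The forecaster concluded that this pairing should ease the climb from the preformed complex of the two partners.

Which new bond should have come further at the transition state? The forecaster reasoned that nucleophilic attack should be favoured at C4 because negative charge building on C2 would spread into the ring. It expected C3-C4 to be noticeably more advanced than C9-C2.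

What should the transition state look like as a whole? The forecaster inferred that an eased climb should mean an early transition state. It expected both forming bonds to be still long at that point.

Now to the calculation. Does the path pass through an intermediate? The path has a single stage.

How much energy separates the two ends of the path, and how high is the climb between them? Unless something else is named, an energy here is an electronic energy at PBE0-D3(BJ)/def2-TZVP on geometries from B3LYP-D3(BJ)/def2-SVP in the gas phase and a barrier is counted from the complex of the two partners. For the whole step the calculation arrives at a reaction energy that comes to -82.5 kcal/mol in electronic energy between the minima at the two ends of the path at PBE0-D3(BJ)/def2-TZVP//B3LYP-D3(BJ)/def2-SVP in the gas phase. With the saddle point and the minima on both sides kept as optimised at B3LYP-D3(BJ)/def2-SVP, the barrier in electronic energy above the complex of the two partners in the gas phase comes to 2.5 kcal/mol at B3LYP-D3(BJ)/def2-SVP, 1.7 kcal/mol at B3LYP-D3(BJ)/6-31G(d), 4.1 kcal/mol at ωB97X-D/6-311+G(d,p), 3.9 kcal/mol at ωB97X-D/def2-SVP and 1.9 kcal/mol at PBE0-D3(BJ)/def2-TZVP. The blind forecast of 9.0 kcal/mol for the barrier in electronic energy above the complex of the two partners at PBE0-D3(BJ)/def2-TZVP//B3LYP-D3(BJ)/def2-SVP in the gas phase came out 7.1 kcal/mol too high.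

Where do the two new bonds stand at the saddle point? The optimised structure has C3-C4 at 2.43 Å at the transition state. The forecast of 2.25 Å for C3-C4 came out 0.18 Å too short. The same structure has C9-C2 at 2.67 Å. The forecast of 2.45 Å for C9-C2 came out 0.22 Å too short. In the ring as finally closed, the calculation has C3-C4 at 1.51 Å at the product end of the path and C9-C2 at 1.52 Å.

What do the frontier orbitals of the separate partners offer? Partner A brings the HOMO of partner A at -4.2 eV at B3LYP-D3(BJ)/def2-SVP and the LUMO of partner A at 0.0 eV at B3LYP-D3(BJ)/def2-SVP. Partner B brings the HOMO of partner B at -6.8 eV at B3LYP-D3(BJ)/def2-SVP and the LUMO of partner B at -1.6 eV at B3LYP-D3(BJ)/def2-SVP. The gap from the HOMO of partner A to the LUMO of partner B at B3LYP-D3(BJ)/def2-SVP, 2.6 eV, is smaller than the gap from the HOMO of partner B to the LUMO of partner A at B3LYP-D3(BJ)/def2-SVP, 6.8 eV.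

How much charge passes between the partners on the way up? The charges are IAO charges and the bond orders are of Wiberg's kind, in the IAO basis, at B3LYP-D3(BJ)/def2-SVP. Partner A has given up 0.19 e of charge at the transition state, and partner B has taken up 0.19 e of charge at the transition state. On the two carbon ends of partner A, the calculation shows C3 with a charge of -0.38 e at the reactant end of the path beside C3 with a charge of -0.31 e at the transition state. It also shows C9 with a charge of -0.37 e at the reactant end of the path beside C9 with a charge of -0.30 e at the transition state.

Finally, how far along the path does the saddle point stand? The new bonds there come to a bond order of 0.21 for C3-C4 and a bond order of 0.13 for C9-C2. The bonds of the old framework stand at a bond order of 1.33 for C3-N8, a bond order of 1.40 for N8-C9 and a bond order of 2.52 for C4-C2. C3-C4 has made 19% of its change in bond order, and C9-C2 has made 12% of its change in bond order. The two forming bonds have made 16% of their change in bond order on average. The blind forecast that the transition state would be early holds: the transition state is early.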